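Both reactants are drawn as amine oxides: `C[C@H:3](C=O)[CH2:5][N+:1](C)(C)[O-:7]` with a formyl group and `C[C@H:3]([CH2:5][N+:1](C)(C)[O-:7])C(F)(F)F` with a trifluoromethyl group. In each, N1 bears two methyl groups, the oxide oxygen O7 and the methylene carbon C5. C5 is bonded to C3, and C3 carries H3, a methyl group and the group that varies. The varied group stands on C3 itself, an atom that loses a bond: H3-C3 breaks, H3-O7 forms, C5-N1 breaks and C3-C5 rises to a double bond. The step ends in the alkene, `C=C(C)C=O` or `C=C(C)C(F)(F)F`, beside the hydroxylamine `CN(C)O`.

What should the change do? From the structures one would expect negative charge to gather on C3 at the transition state. The forecaster reasoned that both groups would stabilize that charge. It reasoned that the trifluoromethyl group would act by inductive pull alone. The forecaster argued that the formyl group would pull as well and that its carbonyl would also delocalize the charge on C3. A conjugated product should pull the transition state of the formyl member down further. The forecaster concluded that the formyl member would have the lower barrier, with a gap that would come mostly from delocalization by the carbonyl. The forecaster guessed a size for that gap as well.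

Energies are given in electronic energy at ωB97M-V/def2-TZVP//B3LYP-D3(BJ)/def2-SVP in the gas phase, unless something else is named, and a barrier is counted from the reactant at its lowest located minimum. The blind forecast that the formyl member would have the lower barrier holds: the barrier in electronic energy above the reactant at its lowest located minimum at ωB97M-V/def2-TZVP//B3LYP-D3(BJ)/def2-SVP in the gas phase for the formyl member, 12.4 kcal/mol, is lower than that for the trifluoromethyl member, 23.5 kcal/mol. In the calculation, the barrier in electronic energy above the reactant at its lowest located minimum at ωB97M-V/def2-TZVP//B3LYP-D3(BJ)/def2-SVP in the gas phase of the formyl member lies 11.1 kcal/mol below that of the trifluoromethyl member. The blind forecast of 4.0 kcal/mol for the gap by which the formyl member would lie below the other, both barriers taken in electronic energy above the reactant at its lowest located minimum at ωB97M-V/def2-TZVP//B3LYP-D3(BJ)/def2-SVP in the gas phase, came out 7.1 kcal/mol too small.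

How far has each bond come at the transition state? Charges are IAO charges and bond orders are Wiberg bond orders in the IAO basis, at B3LYP-D3(BJ)/def2-SVP. The varied group stands on C3, the atom that gives up H3. The bonds to ask about next are H3-C3 and H3-O7. The two members are about the same in the share of its change in bond order that H3-O7 has made, the share of its change in bond order that H3-C3 has made and the charge on H3, all at the transition state. At the transition state of the trifluoromethyl member, H3-C3 and H3-O7 are about equally far along, and H3-C3 and H3-O7 are about equally far along at the transition state of the formyl member.

The remaining breaking bond is C5-N1. The share of its change in bond order that C5-N1 has made at the transition state of the trifluoromethyl member, 45%, is larger than that at the transition state of the formyl member, 14%. At the transition state of the formyl member, C5-N1 is less advanced than H3-O7, and at the transition state of the formyl member, H3-C3 is further along than C5-N1.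

Where does the charge sit? At C5 and N1, the charge on C5 at the transition state of the formyl member, -0.15 e, is more positive than that at the transition state of the trifluoromethyl member, -0.19 e, and the charge on N1 at the transition state of the formyl member, 0.23 e, is more positive than that at the transition state of the trifluoromethyl member, 0.15 e. At the two heavy atoms that share H3, the charge on C3 at the transition state of the trifluoromethyl member, -0.22 e, is more positive than that at the transition state of the formyl member, -0.25 e, and the charge on O7 at the transition state of the formyl member, -0.52 e, is more negative than that at the transition state of the trifluoromethyl member, -0.49 e.

Where does each step end? Between the separated products and the reactant, the reaction energy in electronic energy between the separate, relaxed molecules of the two sides at ωB97M-V/def2-TZVP//B3LYP-D3(BJ)/def2-SVP in the gas phase for the formyl member, 3.2 kcal/mol, is lower than that for the trifluoromethyl member, 7.6 kcal/mol.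

Does the share of change made by C5-N1 go with the barrier in this pair?

In this pair the lower barrier in electronic energy above the reactant at its lowest located minimum at ωB97M-V/def2-TZVP//B3LYP-D3(BJ)/def2-SVP in the gas phase goes with the smaller share of its change in bond order that C5-N1 has made at the transition state.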